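What happens to this ring ketone along its reaction path, and how high is the climb?

Let us go through it slowly, and start at the reactant end of the path, with the ketone `O=C1CC(c2ncco2)=C(C(F)(F)F)C1`. The full step, with labels on the reacting atoms, is `FC(F)(F)[C:3]1=[C:2](c2ncco2)[CH2:6][C:9](=[O:5])[CH2:8]1>>[O+:5]#[C-:9].FC(F)(F)[C:3]([C:2](c1ncco1)=[CH2:6])=[CH2:8]`. The step drawn here, read from left to right, is a cheletropic loss of carbon monoxide from a cyclic ketone to a diene.

Now read the drawing atom by atom. The reactant is a five-membered cyclic ketone. Walk around the ring: C9 carries the carbonyl oxygen O5, and it is flanked by two methylene carbons, C6 and C8. C6 is joined to C2, C8 is joined to C3, and C2 and C3 share the ring's double bond. C3 bears the trifluoromethyl group. C2 bears the second ring of the molecule, which holds a nitrogen and an oxygen.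

Then compare the right-hand side. C6-C9 breaks and C8-C9 breaks, two bonds in all, and C9 leaves with O5 as carbon monoxide, `[C-:9]#[O+:5]`. The carbon-oxygen bond C9-O5 goes from the double bond of the ketone to the triple bond of carbon monoxide. What remains is the diene `[CH2:6]=[C:2]([C:3](=[CH2:8])C(F)(F)F)c1ncco1`. In it, C6-C2 rises to a double bond, C3-C8 rises to a double bond, and C2-C3 drops to a single bond. C6 and C8 are now the methylene ends of the diene.

One convention for what comes: bond orders are Wiberg bond orders in the IAO basis.

Three questions are open. How high is the barrier for this step? Where along the path does the transition state lie? And do C6-C9 and C8-C9 change together or one after the other?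

To follow the path we need energies, and one more convention: energies are given in electronic energy at B3LYP-D3(BJ)/def2-SVP in the gas phase, unless something else is named, and a barrier is counted from the minimum at the reactant end of the path. Keep your eye on the two bonds that hold C9 in the ring, at a point near the start of the stretch. At 3% of the stretch of the path in which the bonds change the electronic energy at B3LYP-D3(BJ)/def2-SVP in the gas phase is 18.1 kcal/mol above the minimum at the reactant end of the path, with C6-C9 at 1.57 Å (bond order 0.92), C8-C9 at 1.61 Å (0.89).

Now move on to the top of the climb. The climb comes out as a barrier of 56.0 kcal/mol in electronic energy above the minimum at the reactant end of the path at B3LYP-D3(BJ)/def2-SVP in the gas phase. Beside it stands a barrier of 57.1 kcal/mol in electronic energy above the minimum at the reactant end of the path at ωB97M-V/def2-TZVP//B3LYP-D3(BJ)/def2-SVP in the gas phase.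

Next comes the place of that summit on the path. The transition state comes at 54% of the stretch of the path in which the bonds change, and judged by how far the bond changes have come, the transition state is central.

Then there is the question of the two breaking bonds. Along the path the bonds change in one stage. Bond by bond, C6-C9 is half changed at 50% of the stretch of the path in which the bonds change, and C8-C9 is half changed at 45% of that stretch.

Past the summit, go back to the same two bonds, the ones that held C9 in the ring. At 76% of the stretch of the path in which the bonds change the electronic energy at B3LYP-D3(BJ)/def2-SVP in the gas phase is 49.8 kcal/mol above the minimum at the reactant end of the path, with C6-C9 at 2.37 Å (bond order 0.16), C8-C9 at 2.44 Å (0.13). The point at 76% of that stretch is not the path's end: its energy stands 18.4 kcal/mol above the minimum at the product end of the path. The step carries a reaction energy of 31.4 kcal/mol in electronic energy between the minima at the two ends of the path at B3LYP-D3(BJ)/def2-SVP in the gas phase. B3LYP-D3(BJ)/def2-SVP puts this step's reaction energy too high: on the same geometries ωB97M-V/def2-TZVP gives +25.8 kcal/mol.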